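Which bonds form and which break? Start with the drawing `[C-:6]#[O+:8].[H]/N=[CH:12]\[O:9]C>>[H]/N=[CH:12]\[C:6](=[O:8])[O:9]C`, the first reaction. Here C6-C12 forms, C6-O9 forms and C12-O9 breaks. Look at what that means for O9: it leaves C12 and ends on C6, and it keeps its methyl group throughout. C6 starts out in carbon monoxide, `[C-:6]#[O+:8]`, with a formal minus charge on C6 and a formal plus charge on O8. The other molecule, `[H]/N=[CH:12]\[O:9]C`, has at its centre the carbon C12, which bears one hydrogen, a double bond to a nitrogen with a hydrogen of its own, and a single bond to O9. Now go to the product, `[H]/N=[CH:12]\[C:6](=[O:8])[O:9]C`. C6 stands between C12 and O9 and carries O8 on a double bond. The C6-O8 bond is drawn triple at the start and double at the end, and both formal charges are gone. What you have now is a methyl ester whose carbonyl carbon is C6, joined directly to the carbon of an imine. Notice what stays in place: the hydrogen on nitrogen, the hydrogen on C12 and the three hydrogens of the methyl group all keep their atoms. The double bond from C12 to nitrogen is also untouched. At the transition state three of the four named atoms form a ring, namely C6, C12 and O9. O8 stands outside that ring, on C6, and C6-O8 is the changing bond that lies outside it.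

Now ask the same question of `NC(=O)C1C[CH2:1]1.N=[C:4]=[CH2:2]>>[H]/N=[C:4](/[CH3:2])[CH:1]1CC1C(N)=O`, the second reaction. Here C2-H1 forms, C1-C4 forms and C1-H1 breaks. In addition, C2-C4 drops to a single bond. The molecule that gives up H1 is `NC(=O)C1C[CH2:1]1`, a ring of three carbons with a primary amide group on one of them. C1 is a methylene of that ring, right next to the carbon with the amide group, and H1 is one of its two hydrogens. The other molecule, `N=[C:4]=[CH2:2]`, is a ketenimine: a methylene end C2, a central carbon C4, and a nitrogen bearing a hydrogen, with a double bond on each side of C4. Follow H1 now: it leaves C1 and ends on C2, and C2 becomes a methyl group. In the product, `[H]/N=[C:4](/[CH3:2])[CH:1]1CC1C(N)=O`, C4 is the carbon of an imine. It carries the nitrogen on its double bond, the methyl group made from C2, and the ring through C1. The ring of three carbons and the amide group come through intact. At the transition state the reacting atoms form a ring of four atoms: C1, H1, C2 and C4.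

What do you see when you compare the two drawings? Each shows two bonds forming, one bond breaking and one further bond going down in order. Each product has a carbon joined by a double bond to a nitrogen that bears a hydrogen. From there the drawings part ways. In the first reaction both new bonds end on the same carbon, the one that came from carbon monoxide. In the second reaction the new bonds end on neighbouring carbons of the chain, one of them taking the hydrogen and the other taking the ring. The groups differ as well: a methyl ester appears in the first reaction, while an amide on a ring of three carbons rides along in the second. The ring at the transition state holds three atoms in the first reaction and four in the second.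

Lay the two drawings next to each other and look at where the bonds to hydrogen sit: in the second reaction a hydrogen is among the atoms whose bonds form or break, in the first reaction none is; both start from two molecules and end as one; the two are paired because their electronic barriers lie within 5.0 kcal/mol, their heavy atoms within three, they share no molecule and are not of one class.

Each barrier is counted from the separated molecules; all stand at ωB97M-V/def2-TZVP on geometries from B3LYP-D3(BJ)/def2-SVP in the gas phase. Zero-point and thermal terms come from a frequency calculation at B3LYP-D3(BJ)/def2-SVP, at 298.15 K. The first reaction's barrier in kcal/mol: electronic energy 67.4; with zero-point energy 67.1; enthalpy 66.4; free energy (harmonic, 1 atm) 76.8; free energy (low modes after Grimme, 1 M) 74.9. From electronic energy to free energy, the second reaction's barrier in kcal/mol reads 70.5 (electronic energy), 69.3 (zero-point energy added), 68.6 (enthalpy), 80.9 (free energy, harmonic, 1 atm), 79.5 (free energy, low modes after Grimme, 1 M). From 1 atm to 1 M both free-energy barriers fall by 1.9 kcal/mol at 298.15 K (RT ln 24.46): in each reaction two molecules become one saddle point. Apart from the standard state, the last step moves the first reaction's barrier by 0.0 and the second's by +0.5 kcal/mol: the low modes' treatment after Grimme.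

The second reaction's barrier is the higher in both: by 3.1 kcal/mol in electronic energy and by 4.6 kcal/mol in free energy (low modes after Grimme, 1 M), a gap wider by 1.5 kcal/mol. Zero-point energy changes the first reaction's barrier less the second's by +0.9, the step to enthalpy by 0.0, the step to free energy by -1.9 and the last step by -0.5 kcal/mol; a plus raises the first reaction's barrier against the second's. No other step moves the gap as far as the step to free energy does; in 42 of every 100 pairs of this kind (a hydrogen at the changing bonds in one reaction alone; both from two molecules to one) chosen as this one is, computed alike, in which one step leads at all, the same step leads; the step to free energy and zero-point energy pull against each other. Going from enthalpy to free energy (harmonic, 1 atm) moves the second reaction's barrier by +12.3 and the first reaction's by +10.4 kcal/mol: the second reaction's step is the higher by 1.9 kcal/mol. Of the first reaction's step of +10.4 kcal/mol from enthalpy to free energy (harmonic, 1 atm), translation gives +10.4, rotation +2.5, the vibrations -2.5 kcal/mol. The second reaction's step from enthalpy to free energy (harmonic, 1 atm), +12.3 kcal/mol, by its parts: +10.7 from translation, +5.2 from rotation, -3.6 kcal/mol from vibrations. The gap between the two steps comes from the motion of whole molecules (translation and rotation), 3.0 kcal/mol; 1.1 kcal/mol of it is taken back by the vibrations; the larger of the two differences comes from the motion of whole molecules in 82 of 100 pairs of this kind in which this step leads. As in 67 of 100 pairs of this kind, the reaction with a hydrogen among the atoms whose bonds form or break has the lower zero-point step; this share is counted over all pairs of the kind, and asks only which zero-point step is the lower.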